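Two bonds have to be made in `CC(Cl)=[C:2]=[O:9].O=[C:5]=[CH:3]C(F)(F)F>>C/C(Cl)=[C:2]1\[O:9][C:5](=O)[C@@H:3]1C(F)(F)F`: C3-C2 and C5-O9. No bond breaks as drawn. C3-C5 drops to a single bond. C2-O9 drops to a single bond.

The step drawn here, read from left to right, is a [2+2] cycloaddition of two ketenes to a 4-alkylidene beta-lactone (the diketene type).

I read the pieces of the structure next. C2 and O9 belong to `CC(Cl)=[C:2]=[O:9]`. C3 and C5 belong to `O=[C:5]=[CH:3]C(F)(F)F`. In the product, C2, O9, C5 and C3 make a four-membered ring. C3 carries the trifluoromethyl group and a hydrogen. C2 stays doubly bonded to the carbon with the methyl group and the chlorine.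

Now I fix the structures. The saddle point and the minima on both sides were optimised at B3LYP-D3(BJ)/def2-SVP. Every other level I use is a single point on those geometries. Two things are open. What does each single point do to the barrier? And how high is the barrier at each level?

Now the energies: what follows is electronic energy at B3LYP-D3(BJ)/def2-SVP in the gas phase wherever nothing else is named, with each barrier counted from the separated molecules.

The shifts come first. I take the levels by name, one after another. I begin with the first single point. In electronic energy in the gas phase, the change from B3LYP-D3(BJ)/def2-SVP to B3LYP/6-31G(d)//B3LYP-D3(BJ)/def2-SVP raises the barrier, counted from the separated molecules, by 4.3 kcal/mol. Next I try the second. In electronic energy in the gas phase, the change from B3LYP-D3(BJ)/def2-SVP to B3LYP-D3(BJ)/def2-TZVP//B3LYP-D3(BJ)/def2-SVP raises the barrier, counted from the separated molecules, by 3.3 kcal/mol. I turn to the third. In electronic energy in the gas phase, the change from B3LYP-D3(BJ)/def2-SVP to M06-2X/6-311+G(d,p)//B3LYP-D3(BJ)/def2-SVP raises the barrier, counted from the separated molecules, by 2.6 kcal/mol. Then comes the fourth. In electronic energy in the gas phase, the change from B3LYP-D3(BJ)/def2-SVP to M06-2X/def2-TZVP//B3LYP-D3(BJ)/def2-SVP raises the barrier, counted from the separated molecules, by 3.1 kcal/mol. One single point remains. In electronic energy in the gas phase, the change from B3LYP-D3(BJ)/def2-SVP to PBE0-D3(BJ)/def2-SVP//B3LYP-D3(BJ)/def2-SVP lowers the barrier, counted from the separated molecules, by 2.7 kcal/mol.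

Now the barriers themselves, in the same order. I begin at the geometry's own level. The calculation gives a barrier in electronic energy above the separated molecules at B3LYP-D3(BJ)/def2-SVP in the gas phase that comes to 20.6 kcal/mol. The first single point yields a barrier in electronic energy above the separated molecules at B3LYP/6-31G(d)//B3LYP-D3(BJ)/def2-SVP in the gas phase that comes to 24.9 kcal/mol. The second returns a barrier in electronic energy above the separated molecules at B3LYP-D3(BJ)/def2-TZVP//B3LYP-D3(BJ)/def2-SVP in the gas phase that comes to 23.9 kcal/mol. With the third I get a barrier in electronic energy above the separated molecules at M06-2X/6-311+G(d,p)//B3LYP-D3(BJ)/def2-SVP in the gas phase that comes to 23.2 kcal/mol. The fourth has a barrier in electronic energy above the separated molecules at M06-2X/def2-TZVP//B3LYP-D3(BJ)/def2-SVP in the gas phase that comes to 23.7 kcal/mol. The fifth ends the series with a barrier in electronic energy above the separated molecules at PBE0-D3(BJ)/def2-SVP//B3LYP-D3(BJ)/def2-SVP in the gas phase that comes to 17.9 kcal/mol.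

One question is left. How far apart in energy do the two sides of the step lie? I keep the same order. The geometry's own level has a reaction energy of -35.0 kcal/mol in electronic energy between the separate, relaxed molecules of the two sides at B3LYP-D3(BJ)/def2-SVP in the gas phase. The first single point brings a reaction energy of -31.4 kcal/mol in electronic energy between the separate, relaxed molecules of the two sides at B3LYP/6-31G(d)//B3LYP-D3(BJ)/def2-SVP in the gas phase. The second gives a reaction energy of -27.2 kcal/mol in electronic energy between the separate, relaxed molecules of the two sides at B3LYP-D3(BJ)/def2-TZVP//B3LYP-D3(BJ)/def2-SVP in the gas phase. The third delivers a reaction energy of -33.0 kcal/mol in electronic energy between the separate, relaxed molecules of the two sides at M06-2X/6-311+G(d,p)//B3LYP-D3(BJ)/def2-SVP in the gas phase. The fourth comes with a reaction energy of -32.9 kcal/mol in electronic energy between the separate, relaxed molecules of the two sides at M06-2X/def2-TZVP//B3LYP-D3(BJ)/def2-SVP in the gas phase. The fifth closes with a reaction energy of -42.8 kcal/mol in electronic energy between the separate, relaxed molecules of the two sides at PBE0-D3(BJ)/def2-SVP//B3LYP-D3(BJ)/def2-SVP in the gas phase.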